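`CC(C)[C:4](C(C)C)=[C:3]=O.[CH:7]#[CH:5]`

Two isopropyl groups sit on C4, each joined through its central carbon, which bears one hydrogen and two methyl groups. Next to C4 stands C3, which carries the oxygen and has no hydrogen. On the other partner, C5 and C7 each bear one hydrogen. The reaction as drawn is `CC(C)[C:4](C(C)C)=[C:3]=O.[CH:7]#[CH:5]>>CC(C)[C:4]1(C(C)C)[C:3](=O)[CH:7]=[CH:5]1`. As drawn, from left to right, this step is a [2+2] cycloaddition of a ketene with an alkyne to a cyclobutenone.

The ketene `CC(C)[C:4](=[C:3]=O)C(C)C` is a short chain of double bonds: C4 is double-bonded to C3, and C3 is double-bonded to oxygen. The two isopropyl groups fill the remaining places on C4, so that carbon holds no hydrogen. The alkyne `[CH:7]#[CH:5]` is acetylene: C7 and C5 share a triple bond, and the two hydrogens are the only other atoms in the molecule.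

Two bonds form in this step. C4-C5 is a new bond, joining the carbon that bears the isopropyl groups to one alkyne carbon. C3-C7 is the other new bond, joining the carbon that bears the oxygen to the second alkyne carbon. C4-C3 drops to a single bond, and C7-C5 drops to a double bond. The carbon-oxygen double bond is drawn on both sides of the arrow. New in the product `CC(C)[C:4]1(C(C)C)[CH:5]=[CH:7][C:3]1=O` is a four-membered ring of carbons, in which C3 is a ketone carbon, C4 is a ring carbon bearing both isopropyl groups, and C7 and C5 form a ring alkene with one hydrogen each.

Counted from the separated molecules: electronic energies, gas phase, geometries from B3LYP-D3(BJ)/def2-SVP throughout. This step's barrier is 33.9 kcal/mol at M06-2X/def2-TZVP and 33.6 kcal/mol at ωB97M-V/def2-TZVP: it moves by -0.3 kcal/mol. The class's own record, 33 steps computed alike: a median move of -0.8 kcal/mol, eight of ten from -1.4 kcal/mol to +0.3 kcal/mol: this step lies inside that span. What to allow for on a next step of this class computed alike: 1.1 kcal/mol around the barrier at M06-2X/def2-TZVP with the class's median added, as in eight of ten or more of these steps. For this step the sum is 33.1 kcal/mol and the barrier at ωB97M-V/def2-TZVP 33.6 kcal/mol: 0.5 kcal/mol apart, within the allowance; without the median added the miss is 0.3 kcal/mol; this step is itself among the 33 steps counted.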